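On seeing `CC1(O)[C:5](=O)[C:4]1(C)[N:2]=[O:9]` the forecaster thought of an acyl shift within one molecule. The carbonyl carbon C5 belongs to a three-membered ring. Its ring neighbour C4 carries a methyl group and the nitroso group, whose nitrogen is N2 and whose oxygen is O9. The third ring carbon carries a methyl group and a hydroxyl group. In the product `C[C:4]1=[N+:2]([O-:9])[C:5](=O)[C@]1(C)O` the ring has four members, and N2 stands between C5 and C4. The bond C5-N2 forms and the bond C5-C4 breaks. As drawn, C4-N2 rises to a double bond and N2-O9 drops to a single bond, with a formal positive charge on N2 and a formal negative charge on O9. No atom leaves and no proton moves. The three atoms C5, C4 and N2 make up the ring of the transition state.

The forecaster pictured the lone pair of N2 adding to C5 while C5-C4 stretched. It reasoned that the electrons of the breaking bond would fold into the link between C4 and N2. The forecaster judged the carbonyl carbon of the small ring to be unusually electrophilic, so that attack on it should cost little. It reasoned that enlarging the ring would give back part of the energy stored in it. Against this, the forecaster thought the nitroso nitrogen a weak nucleophile, since it mistakenly assumed the lone pair to be partly shared with O9, whereas that pair lies in the plane of the nitroso group, out of conjugation with its π bond. The forecaster argued that the product would still be a small ring, so that the step should release little energy. From this balance it concluded that the barrier should be neither trivial nor prohibitive. On the same balance the forecaster expected a saddle point midway along the coordinate. The breaking bond should then be clearly stretched beyond an ordinary single bond, and the forming bond should still be long.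

The geometry comes before the energies. In the starting ring the calculation gives C5-C4 at 1.52 Å at the reactant end of the path. At the saddle point it gives C5-N2 at 2.10 Å and C5-C4 at 1.75 Å at the transition state. In the four-membered ring the new bond is found as C5-N2 at 1.51 Å at the product end of the path.

The next question is how far the electrons have moved at that geometry. For this, the bond orders are of Wiberg's kind, in the IAO basis and the charges are IAO charges, at B3LYP-D3(BJ)/def2-SVP. The calculation gives C5-N2 with a bond order of 0.20 at the transition state and C5-C4 with a bond order of 0.52. The two bonds that only change their order appear as C4-N2 with a bond order of 1.24 and N2-O9 with a bond order of 1.61. Expressed as progress, C5-N2 stands at 22% of its change in bond order, and C5-C4 stands at 41% of its change in bond order. For the pair, on average the two forming and breaking bonds stand at 32% of their change in bond order. The calculation also gives a synchronicity of 0.69 at the transition state. As for the course of the path, the path has a single stage.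

The charges answer how polar the migrating carbon becomes. The calculation puts a charge of 0.38 e on C5 at the reactant end of the path and a charge of 0.40 e on C5 at the transition state. On the nitrogen it gives a charge of 0.05 e on N2 at the reactant end of the path and a charge of 0.04 e on N2 at the transition state. On the carbon that C5 departs from it gives a charge of 0.01 e on C4 at the reactant end of the path and a charge of 0.05 e on C4 at the transition state.

Now the energies can be asked for. By convention, what follows is electronic energy at ωB97M-V/def2-TZVP on geometries from B3LYP-D3(BJ)/def2-SVP in the gas phase wherever nothing else is named, with each barrier counted from the minimum at the reactant end of the path. For the climb to the saddle point the calculation gives a barrier of 9.8 kcal/mol in electronic energy above the minimum at the reactant end of the path at ωB97M-V/def2-TZVP//B3LYP-D3(BJ)/def2-SVP in the gas phase. For the whole step it gives a reaction energy of -33.2 kcal/mol in electronic energy between the minima at the two ends of the path at ωB97M-V/def2-TZVP//B3LYP-D3(BJ)/def2-SVP in the gas phase. At this level the step releases more energy than the forecaster expected.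

The items of the forecast can now be taken one at a time. On the forming bond: the blind forecast of 1.95 Å for C5-N2 at the transition state came out 0.15 Å too short, which counts as a hit. On the breaking bond: the forecast of 2.05 Å for C5-C4 came out 0.30 Å too long. On the place of the saddle point along the path: the blind forecast that the transition state would be central does not hold: the saddle point is early. On the height of the barrier: the blind forecast of 24.0 kcal/mol for the barrier in electronic energy above the minimum at the reactant end of the path at ωB97M-V/def2-TZVP//B3LYP-D3(BJ)/def2-SVP in the gas phase came out 14.2 kcal/mol too high.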